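The molecule `C[N+:7](=[CH2:5])[N-:6]C(=O)C(F)(F)F` has a methylene end, C5, doubly bonded to N7, and N7 carries a formal positive charge and a methyl group. N7 is bonded to N6, which has a formal negative charge and a trifluoroacetyl group. The other molecule, `FC(F)(F)OC[C:2]#[CH:9]`, is a terminal alkyne: C9 bears its hydrogen, while C2 bears a methylene group linked through oxygen to a trifluoromethyl group. This trifluoromethoxymethyl group stands on one end of the triple bond alone.

Which bonds can these ends make? The reacting ends of the nitrogen molecule are C5 and N6, and the two carbons of the triple bond can meet them in two orientations. On the substituted carbon at nitrogen path, `C[N+:7](=[CH2:5])[N-:6]C(=O)C(F)(F)F.FC(F)(F)OC[C:2]#[CH:9]>>C[N:7]1[CH2:5][CH:9]=[C:2](COC(F)(F)F)[N:6]1C(=O)C(F)(F)F`, C5-C9 forms and N6-C2 forms, which puts the substituted carbon on N6. On the substituted carbon at carbon path, `C[N+:7](=[CH2:5])[N-:6]C(=O)C(F)(F)F.FC(F)(F)OC[C:2]#[CH:9]>>C[N:7]1[CH2:5][C:2](COC(F)(F)F)=[CH:9][N:6]1C(=O)C(F)(F)F`, C5-C2 forms and N6-C9 forms, which puts it on C5. The products, `C[N:7]1[CH2:5][CH:9]=[C:2](COC(F)(F)F)[N:6]1C(=O)C(F)(F)F` and `C[N:7]1[CH2:5][C:2](COC(F)(F)F)=[CH:9][N:6]1C(=O)C(F)(F)F`, are each a five-membered ring with two adjacent nitrogens and one carbon-carbon double bond. On both paths C5-N7 drops to a single bond.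

Which orientation would a look at the structures favour? From the structures one would expect N6 to be the nucleophilic end and C5 the electrophilic end. The forecaster reasoned that C9 would be the carbon more accessible to a nucleophile. It reasoned that C2 would take on developing positive character more willingly. The forecaster judged that N6 should bond to C9 and that C5 should bond to C2. The forecaster thought that the group on C2 would press against the trifluoroacetyl group if C2 bonded to N6. It thought that C5 would tolerate the substituent without that penalty. The forecaster expected that the substituted carbon at carbon path would have the lower barrier.

The setting, unless another is named: electronic energy, ωB97M-V/def2-TZVP//B3LYP-D3(BJ)/def2-SVP, the gas phase, with a barrier measured from the separated molecules. As for the barriers, the blind forecast that the substituted carbon at carbon path would have the lower barrier does not hold: the barrier in electronic energy above the separated molecules at ωB97M-V/def2-TZVP//B3LYP-D3(BJ)/def2-SVP in the gas phase on the substituted carbon at carbon path, 9.6 kcal/mol, and that on the substituted carbon at nitrogen path, 8.7 kcal/mol, are about the same.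

How far apart do the two paths stand? In the calculation, the barrier in electronic energy above the separated molecules at ωB97M-V/def2-TZVP//B3LYP-D3(BJ)/def2-SVP in the gas phase of the substituted carbon at nitrogen path and that of the substituted carbon at carbon path lie 0.9 kcal/mol apart, which counts as about the same. The substituted carbon at nitrogen path and the substituted carbon at carbon path lie too close to name a winner.

What of the two products? The reaction energy in electronic energy between the separate, relaxed molecules of the two sides at ωB97M-V/def2-TZVP//B3LYP-D3(BJ)/def2-SVP in the gas phase on the substituted carbon at carbon path, -61.6 kcal/mol, and that on the substituted carbon at nitrogen path, -62.4 kcal/mol, are about the same.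

What do the transition states look like? By bond order is meant the Wiberg bond order in the IAO basis, by charge the IAO charge, at B3LYP-D3(BJ)/def2-SVP. Placed along the reaction coordinate, the transition state is early in both paths. Take the new bonds of the substituted carbon at nitrogen path: C5-C9 stands at 37% of its change in bond order at the transition state of the substituted carbon at nitrogen path, and N6-C2 stands at 17% of its change in bond order. C5-C9 is further along than N6-C2 at the transition state of the substituted carbon at nitrogen path. Now the new bonds of the substituted carbon at carbon path: C5-C2 stands at 28% of its change in bond order at the transition state of the substituted carbon at carbon path, and N6-C9 stands at 24% of its change in bond order. For this pair, C5-C2 and N6-C9 are about equally far along at the transition state of the substituted carbon at carbon path.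

Where does the charge sit at these saddle points? For N6, the charge on N6 at the transition state of the substituted carbon at carbon path, -0.30 e, is more positive than that at the transition state of the substituted carbon at nitrogen path, -0.33 e. The alkyne carbons of the substituted carbon at nitrogen path show a charge of -0.22 e on C9 at the transition state of the substituted carbon at nitrogen path and a charge of -0.01 e on C2. Those of the substituted carbon at carbon path show a charge of -0.12 e on C2 at the transition state of the substituted carbon at carbon path and a charge of -0.14 e on C9.

One further pair of barriers remains. The barrier in electronic energy above the separated molecules at B3LYP-D3(BJ)/def2-SVP in the gas phase on the substituted carbon at carbon path, 2.9 kcal/mol, and that on the substituted carbon at nitrogen path, 2.7 kcal/mol, are about the same.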